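The hydrogen member is `C1CC([NH2+:9][BH3-:4])C1.[CH2:6]=[O:7]>>C1CC([NH:9][BH2:4])C1.[CH3:6][OH:7]`, and the methyl member is `C1CC([NH2+:9][BH3-:4])C1.C[CH:6]=[O:7]>>C1CC([NH:9][BH2:4])C1.C[CH2:6][OH:7]`. Taken from left to right as drawn, the one reaction is a transfer of two hydrogens from an amine borane to a carbonyl group and so is the other.

The single change between the two structures is the group on C6: a hydrogen in the hydrogen member, a methyl group in the methyl member. On the left-hand side of each reaction stand an amine borane, with a formal positive charge on N9, a formal negative charge on B4, H9 on N9 and H4 on B4, and a carbonyl compound with a double bond between C6 and O7. On the right-hand side stand an uncharged compound of N9 and B4, now without H9 and H4, and an alcohol. In both members the new bonds are H4-C6 and H9-O7, B4-H4 and H9-N9 are gone, and C6-O7 drops to a single bond. The varied group is attached directly to C6, an atom whose bonds change, on each side: on the carbonyl carbon at the left, on the carbon bearing O7 at the right.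

Only the level changes; the reaction energies stay electronic and in the gas phase; lower means more negative or less positive, and a lower member is named only where the two differ by more than 1.0 kcal/mol; one definition serves both members: right-hand side less left-hand side, taken between the separate, relaxed molecules of the two sides; at neither level is a structure relaxed again: reactants and products stand as optimised at B3LYP-D3(BJ)/def2-SVP. At B3LYP-D3(BJ)/def2-SVP the hydrogen member shows a reaction energy of -25.9 kcal/mol, the methyl member one of -20.4 kcal/mol, so that the hydrogen member lies 5.5 kcal/mol lower. At B3LYP-D3(BJ)/def2-TZVP, -26.8 kcal/mol is computed as the reaction energy of the hydrogen member, -20.6 kcal/mol as that of the methyl member: the hydrogen member is lower in reaction energy by 6.2 kcal/mol. Subtracting the hydrogen member's reaction energy from the methyl member's gives the energy of a formal exchange: the methyl member's reaction forwards, the hydrogen member's backwards. From B3LYP-D3(BJ)/def2-SVP to B3LYP-D3(BJ)/def2-TZVP, -0.9 kcal/mol is the shift of the hydrogen member's reaction energy and -0.2 kcal/mol that of the methyl member's; that takes the difference from +5.5 kcal/mol to +6.2 kcal/mol: a change of 0.7 kcal/mol. Within the class (271 counted pairs from 249 reactions), a reaction energy shifts by 0.5 kcal/mol in the median, a difference by 0.4 kcal/mol (sizes only); eight in ten differences change by 1.0 kcal/mol at most; 198 pairs can be ranked at B3LYP-D3(BJ)/def2-SVP, and at B3LYP-D3(BJ)/def2-TZVP the ranking is unchanged in 187, reversed in none and lost, as too close, in 11; this pair is part of that count. For one more pair from the class, take the difference as it stands at B3LYP-D3(BJ)/def2-SVP and use that value at B3LYP-D3(BJ)/def2-TZVP: eight pairs out of ten stay within 1.0 kcal/mol; the lower member stays the lower in 187 of 198 pairs that can be ranked; for a single reaction energy the median shift is 0.5 kcal/mol, above the difference's 0.4 kcal/mol yet under two times that; the 1.0 kcal/mol reflects how the differences scatter, not how accurate either level is. This pair: a change of 0.7 kcal/mol in the difference, within the 1.0 kcal/mol that covers eight pairs in ten; the ranking is the same both times: the hydrogen member lies lower at B3LYP-D3(BJ)/def2-SVP and at B3LYP-D3(BJ)/def2-TZVP.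

How often such an estimate holds was counted on some computed cases of the class; for further cases it may hold less often.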